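The diene `CO[C:9]1=[CH:6]C[CH:2]=[CH:8]1` is a five-membered carbocycle with one ring methylene group between its two diene ends, C6 and C2. The methoxy group sits on C9, an inner carbon of the diene, directly next to C6; C8, the other inner carbon, carries only hydrogen. In the alkene partner `[CH2:3]=[C:5](F)C=O`, C5 bears both the fluorine and the aldehyde group, while C3 is an unsubstituted methylene end. The labelled reaction is `CO[C:9]1=[CH:6]C[CH:2]=[CH:8]1.O=C[C:5](F)=[CH2:3]>>CO[C:9]1=[CH:8][C@H:2]2C[C@@H:6]1[CH2:3][C@:5]2(F)C=O`. Two carbon-carbon bonds are made: C6-C3 forms and C2-C5 forms. Within the diene, C6-C9 drops to a single bond, C8-C2 drops to a single bond, and C9-C8 rises to a double bond. In the alkene, C3-C5 drops to a single bond. The product `CO[C:9]1=[CH:8][C@H:2]2C[C@@H:6]1[CH2:3][C@:5]2(F)C=O` is bicyclic, keeps the methoxy group on its remaining double bond, and has a quaternary C5. At the saddle point the reacting atoms form a ring of six atoms, and the path treated is the exo one, with the aldehyde carbonyl group s-cis to the reacting C3-C5 double bond.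

The forecaster reasoned that the methoxy group would push electron density into the diene and chiefly onto the neighbouring end. It reasoned that the unsubstituted alkene carbon would be the electron-poor end of the other partner. The pairing of these two carbons was expected to be well matched, which should bring the barrier below that of an unsubstituted diene with a plain enal. The exo arrangement was expected to cost only a small penalty. For the reaction energy, the forecaster argued that two pi bonds would be traded for two sigma bonds. It thought that the bicyclic frame and the substituted quaternary centre would take back some of the energy released.

An energy needs its convention: barriers are counted from the separated molecules; unless something else is named they are given in electronic energy, in the gas phase, at ωB97M-V/def2-TZVP//B3LYP-D3(BJ)/def2-SVP. On the height of the saddle point, the blind forecast of 13.0 kcal/mol for the barrier in electronic energy above the separated molecules at ωB97M-V/def2-TZVP//B3LYP-D3(BJ)/def2-SVP in the gas phase was 2.1 kcal/mol too high. For the energy difference between the two sides, the calculation finds a reaction energy in electronic energy between the separate, relaxed molecules of the two sides at ωB97M-V/def2-TZVP//B3LYP-D3(BJ)/def2-SVP in the gas phase that comes to -34.2 kcal/mol. The blind forecast of -32.0 kcal/mol for the reaction energy in electronic energy between the separate, relaxed molecules of the two sides at ωB97M-V/def2-TZVP//B3LYP-D3(BJ)/def2-SVP in the gas phase was 2.2 kcal/mol too high.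

The same saddle point can be quoted with other numbers: with the saddle point and the minima on both sides kept as optimised at B3LYP-D3(BJ)/def2-SVP, the barrier in electronic energy above the separated molecules in the gas phase comes to 2.6 kcal/mol at B3LYP-D3(BJ)/def2-SVP, 6.6 kcal/mol at M06-2X/6-31G(d), 10.0 kcal/mol at M06-2X/def2-TZVP, 7.5 kcal/mol at ωB97X-D/def2-SVP and 10.9 kcal/mol at ωB97M-V/def2-TZVP. Each shift is counted against the level of the geometry. For the first alternative, in electronic energy in the gas phase, the change from B3LYP-D3(BJ)/def2-SVP to M06-2X/6-31G(d)//B3LYP-D3(BJ)/def2-SVP raises the barrier, counted from the separated molecules, by 4.0 kcal/mol. With a triple-zeta basis, in electronic energy in the gas phase, the change from B3LYP-D3(BJ)/def2-SVP to M06-2X/def2-TZVP//B3LYP-D3(BJ)/def2-SVP raises the barrier, counted from the separated molecules, by 7.4 kcal/mol. Next, in electronic energy in the gas phase, the change from B3LYP-D3(BJ)/def2-SVP to ωB97X-D/def2-SVP//B3LYP-D3(BJ)/def2-SVP raises the barrier, counted from the separated molecules, by 5.0 kcal/mol.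

The medium comes last. In the computed solvent models, going from the gas phase to a conductor-like polarizable continuum model of acetonitrile at B3LYP-D3(BJ)/def2-SVP, in electronic energy, lowers the barrier, counted from the separated molecules, by 1.4 kcal/mol, and going from the gas phase to the SMD (solvation model based on density) continuum model of acetonitrile at B3LYP-D3(BJ)/def2-SVP, in electronic energy, lowers the barrier, counted from the separated molecules, by 1.1 kcal/mol. For toluene, going from the gas phase to a conductor-like polarizable continuum model of toluene at B3LYP-D3(BJ)/def2-SVP, in electronic energy, moves the barrier, counted from the separated molecules, by 0.7 kcal/mol, which counts as about the same, and going from the gas phase to the SMD (solvation model based on density) continuum model of toluene at B3LYP-D3(BJ)/def2-SVP, in electronic energy, moves the barrier, counted from the separated molecules, by 0.1 kcal/mol, which counts as about the same.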